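A: In `O=C(C[CH3:1])[CH:2]=[O:4]>>O=C1C[CH2:1][CH:2]1[OH:4]`, which bonds have to be made and broken, and how high is the barrier?

B: The bonds to make are C1-C2 and O4-H1, the bond to break is C1-H1, and C2-O4 drops to a single bond. In this step, as in every member of its class, a carbon-carbon bond forms, a hydrogen-oxygen bond forms, a carbon-hydrogen bond breaks and a carbon-oxygen double bond becomes a single bond; the members are steps that start from one molecule, all from two public data sets and recomputed here. For the class it counts which bonds change and which of them share an atom, nothing else in the molecule; no member has more than 10 non-hydrogen atoms.

The reactant is a ketoaldehyde, an open chain of four carbons. C1 and C2 stand at the opposite ends of that chain, with a methylene carbon and the ketone carbon between them. C1 is the methyl carbon: it carries three hydrogens, H1 among them, and is bonded to the methylene carbon. C2 is the aldehyde carbon: it carries one hydrogen and is bonded to the ketone carbon, so the two carbonyl groups are directly joined. O4 is the aldehyde oxygen, bonded to C2 alone and bearing no hydrogen. H1 starts on C1 and ends on O4. At the saddle point, C1, C2, O4 and H1 form a ring of four atoms.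

The product is a cyclobutanone: the new C1-C2 bond closes a ring of four carbons. C1 now bears two hydrogens, and C2 bears one hydrogen and a hydroxyl group made up of O4 and the former H1.

Measured from the minimum at the reactant end of the path, the two barriers share one level, B3LYP-D3(BJ)/def2-SVP in the gas phase, which also gave geometries and harmonic frequencies; in this class one molecule passes through the saddle point. Zero-point energy is what a molecule's vibrations keep at absolute zero; a barrier takes in its change from starting point to saddle point. This step has an electronic barrier of 92.2 kcal/mol; with zero-point energy it stands at 88.3 kcal/mol: a correction of -3.9 kcal/mol. 96 steps of the class are counted: their median correction is -3.5 kcal/mol, and four of five run from -4.5 kcal/mol to -2.6 kcal/mol; this step's correction lies inside that range. Taking 3.5 kcal/mol off the electronic barrier of each of these steps gave the one with zero-point energy to within 1.0 kcal/mol in at least four cases in five: the margin to keep. Here: 88.7 kcal/mol with the median correction, 88.3 kcal/mol by the calculation: 0.4 kcal/mol apart, inside the margin.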